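Student: I see a triene on the left and a ring on the right; how do I follow what happens between them?

Start with what the drawing shows. The reactant is `N#Cc1cccc(/[C:2](=[CH:4]/[CH:5]=[CH2:8])[CH:9]=[CH2:7])c1`. C2 carries the benzene ring, which has a cyano group in the meta position to that attachment. C2 also carries two carbon branches. One branch is a vinyl group, C9 joined to the methylene end C7. The other branch begins with the double bond from C2 to C4 and goes on through C5 to the second methylene end, C8. So the chain of reacting atoms runs C7, C9, C2, C4, C5, C8, with three double bonds alternating along it and an unsubstituted methylene group at each end. The aryl group is a spectator in the drawing: none of its own bonds is redrawn.

The product is `N#Cc1cccc([C:2]2=[CH:9][CH2:7][CH2:8][CH:5]=[CH:4]2)c1`. Here the two chain ends are joined, so a six-membered ring has closed. C8-C7 forms. The three double bonds C8-C5, C4-C2 and C9-C7 each drop to a single bond. In their place C5-C4 and C2-C9 each rise to a double bond. The ring is a cyclohexadiene that still bears the aryl group on C2.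

That leaves several things open. Do these six changes happen in one go or in separate phases? Where on the way does the top of the hill lie? How long is the new bond there, and how high is the hill?

Two conventions are needed for the answers: charges are IAO charges and bond orders are Wiberg bond orders in the IAO basis, and energies are given in electronic energy at B3LYP-D3(BJ)/def2-SVP in the gas phase, unless something else is named, and a barrier is counted from the minimum at the reactant end of the path.

On the shape of the path, along the path the bonds change in one stage. As for the position of the top, the transition state lies at 49% of the stretch of the path in which the bonds change, and judged by how far the bond changes have come, the transition state is central.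

Now look at the gap between the two methylene ends at that place. In the calculation, at 49% of the stretch of the path in which the bonds change the electronic energy at B3LYP-D3(BJ)/def2-SVP in the gas phase is 19.4 kcal/mol above the minimum at the reactant end of the path, with C8-C7 at 2.26 Å (bond order 0.41). A marker for the new bond comes right beyond it: C8-C7 reaches half of its change at 54% of the stretch of the path in which the bonds change.

Next, keep your eye on the same pair of atoms on the product side of the top and ask what the distance, the bond order and the energy have become. There, at 73% of the stretch of the path in which the bonds change the electronic energy at B3LYP-D3(BJ)/def2-SVP in the gas phase is 9.5 kcal/mol above the minimum at the reactant end of the path, with C8-C7 at 1.98 Å (bond order 0.79).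

Finally, the height. The path's own profile has a barrier of 19.4 kcal/mol in electronic energy above the minimum at the reactant end of the path at B3LYP-D3(BJ)/def2-SVP in the gas phase. A single-point energy on the same geometries yields a barrier of 23.4 kcal/mol in electronic energy above the minimum at the reactant end of the path at ωB97M-V/def2-TZVP//B3LYP-D3(BJ)/def2-SVP in the gas phase.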